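`C[CH2:3][OH:5].COc1ccccc1[C:4](C(F)F)=[O:1]>>C[CH:3]=[O:5].COc1ccccc1[C@H:4](C(F)F)[OH:1]` and `C[CH2:3][OH:5].FC(F)[C:4](C1OCCO1)=[O:1]>>C[CH:3]=[O:5].FC(F)[C@@H:4](C1OCCO1)[OH:1]`.

As drawn, from left to right, either reaction is an uncatalysed transfer of two hydrogens from an alcohol to a carbonyl group.

The single change between the two structures is the group on C4. In the 2-methoxyphenyl member that group is a benzene ring with a methoxy group on the ring carbon next to the point of attachment. In the 1,3-dioxolan-2-yl member it is a saturated five-membered ring of three carbons and two oxygens, attached through the carbon that stands between the two oxygens. The rest of the drawing is common to both members. The alcohol is ethanol: C3 carries the methyl group, H3 and O5, and O5 carries H5. The carbonyl compound is a ketone in which C4 is double-bonded to O1 and also bears a difluoromethyl group. Two bonds form, H3-C4 and H5-O1, and two break, H3-C3 and O5-H5. C3-O5 rises to a double bond, and C4-O1 drops to a single bond. The varied group therefore stands directly on a reacting atom: C4, the carbonyl carbon that receives H3. The products are acetaldehyde, formed from ethanol, and a secondary alcohol. In that alcohol, C4 bears the former H3, the oxygen O1 with the former H5 on it, the difluoromethyl group and the varied group, and each member's product is drawn as a single enantiomer.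

Each structure is optimised at B3LYP-D3(BJ)/def2-SVP, and the harmonic frequencies are computed on it at the same level; both members' barriers are counted from the separated molecules; the numbers compared are barriers at B3LYP-D3(BJ)/def2-SVP in the gas phase; at 1.0 kcal/mol or less a gap counts as too close to call; to get the zero-point-corrected energy, the harmonic vibrations' zero-point energy is added to the electronic energy.

In electronic energy, the 2-methoxyphenyl member has a barrier of 15.9 kcal/mol and the 1,3-dioxolan-2-yl member one of 9.5 kcal/mol: the two lie 6.4 kcal/mol apart, and the 1,3-dioxolan-2-yl member has the lower barrier.

The 2-methoxyphenyl member comes to a barrier of 12.5 kcal/mol in the zero-point-corrected energy, the 1,3-dioxolan-2-yl member to one of 6.9 kcal/mol; the 1,3-dioxolan-2-yl member's is the lower by 5.6 kcal/mol.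

The 2-methoxyphenyl member's barrier moves by -3.4 kcal/mol from electronic energy to the zero-point-corrected energy, the 1,3-dioxolan-2-yl member's by -2.6 kcal/mol; with its sign, as the 1,3-dioxolan-2-yl member's barrier less the 2-methoxyphenyl member's, the gap reads -6.4 kcal/mol and then -5.6 kcal/mol: a move of 0.8 kcal/mol.

Among 250 counted pairs that 226 reactions of the class form, the sizes of the moves have these medians: 2.5 kcal/mol for a barrier, 0.2 kcal/mol for a gap; for eight of ten gaps the move is 0.3 kcal/mol or less; where the gap is called in electronic energy, in 136 pairs, the order holds in the zero-point-corrected energy in 118, turns in none and is too close to call in 18; this pair is one of those counted.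

Should a further pair of this class come up, the gap in the zero-point-corrected energy is usually found within 0.3 kcal/mol of the gap in electronic energy; a single barrier is another matter: its median move, 2.5 kcal/mol, is at least twice the gap's, 0.2 kcal/mol; what is counted is what the change of the kind of energy does to a pair's gap, not the error of the harmonic treatment.

For this pair the gap's move is 0.8 kcal/mol: beyond the 0.3 kcal/mol that covers eight cases of ten; the 1,3-dioxolan-2-yl member has the lower barrier in electronic energy and in the zero-point-corrected energy alike: the order holds.

How often such an estimate holds was counted on some computed cases of the class; for further cases it may hold less often.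

The electronic barriers are better taken from ωB97M-V/def2-TZVP, which on the same geometries gives 24.6 kcal/mol for the 2-methoxyphenyl member and 19.8 kcal/mol for the 1,3-dioxolan-2-yl member.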